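How high is the climb for this bridged ketone with the pyridine ring, and where on its path does the top lie?

You have asked two things, and we can reach both by walking the path. Let us stand at the reactant end and read the structure atom by atom. The reactant is `C[C:9]1=[C:4](c2cccnc2)[C@@H:8]2CC[C@H:5]1[C:3]2=[O:6]`. The molecule holds a six-membered carbon ring, bridged across by a single carbonyl carbon. C9 and C4 are joined by the double bond of that ring. C9 carries a methyl group, and C4 carries the pyridine ring. C8 and C5 are the two bridgehead carbons, each with one hydrogen, and two methylene groups link them on one side. C3 is the carbonyl carbon, double-bonded to O6 and bonded to both C8 and C5.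

The whole step as drawn is `C[C:9]1=[C:4](c2cccnc2)[C@@H:8]2CC[C@H:5]1[C:3]2=[O:6]>>C[C:9]1=[CH:5]CC[CH:8]=[C:4]1c1cccnc1.[C-:3]#[O+:6]`.

The step drawn here, read from left to right, is a cheletropic loss of carbon monoxide from a cyclic ketone to a diene.

Now read the two sides against each other. C8-C3 breaks, C5-C3 breaks and C3-O6 rises to a triple bond, so C3 leaves with O6 as carbon monoxide, drawn with a formal negative charge on C3 and a formal positive charge on O6. In the remaining ring, C8-C4 rises to a double bond, C9-C5 rises to a double bond, and C4-C9 drops to a single bond. The methyl group stays on C9, and the pyridine ring stays on C4.

To walk the path, we need a scale for energies and a measure for bonds. Energies are given in electronic energy at B3LYP-D3(BJ)/def2-SVP in the gas phase and a barrier is counted from the minimum at the reactant end of the path, unless something else is named. For the bonds, the bond orders are of Wiberg's kind, in the IAO basis. The path has a single stage.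

Keep your eye on C3 and its two bonds, C8-C3 and C5-C3. At 25% of the stretch of the path in which the bonds change, the electronic energy at B3LYP-D3(BJ)/def2-SVP in the gas phase is 26.1 kcal/mol above the minimum at the reactant end of the path, with C8-C3 at 1.77 Å (bond order 0.75), C5-C3 at 1.92 Å (0.65).

Where does the transition state lie? 49% of the stretch of the path in which the bonds change lies before the transition state.

How far have the two breaking bonds come there? The two breaking bonds have made 57% of their change in bond order at the transition state, on average: by that measure (under 40% early, over 60% late) it is central; where it lies on the way, in per cent of the stretch, is another measure.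

How high is the barrier? The path has a barrier that comes to 36.1 kcal/mol above the minimum at the reactant end of the path, in electronic energy at B3LYP-D3(BJ)/def2-SVP in the gas phase. Beside it stands a barrier that comes to 39.4 kcal/mol above the minimum at the reactant end of the path, in electronic energy at ωB97M-V/def2-TZVP//B3LYP-D3(BJ)/def2-SVP in the gas phase.

Now look again at C3, with C8-C3 and C5-C3 in view. At 51% of the stretch of the path in which the bonds change, the electronic energy at B3LYP-D3(BJ)/def2-SVP in the gas phase is 36.1 kcal/mol above the minimum at the reactant end of the path, with C8-C3 at 2.06 Å (bond order 0.41), C5-C3 at 2.17 Å (0.35). From the point at 51% of that stretch the energy has 26.3 kcal/mol yet to fall to the minimum at the product end of the path. The calculation gives a reaction energy that comes to 9.8 kcal/mol between the minima at the two ends of the path, in electronic energy at B3LYP-D3(BJ)/def2-SVP in the gas phase.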